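`C[C@@H:4]1[C:6](=O)[CH:2]=[C:9]1Cl>>C/[CH:4]=[C:9](/Cl)[CH:2]=[C:6]=O`

`C[C@@H:4]1[C:6](=O)[CH:2]=[C:9]1c1c(F)c(F)c(F)c(F)c1F>>C/[CH:4]=[C:9](/c1c(F)c(F)c(F)c(F)c1F)[CH:2]=[C:6]=O`

Read from left to right, both reactions drawn here are of one class: each is an electrocyclic ring opening of a cyclobutenone to a vinylketene.

The single change between the two structures lies on C9: the chloro member carries a chlorine atom there, and the pentafluorophenyl member carries a pentafluorophenyl ring, a benzene ring with five fluorine atoms, joined to C9 through the ring carbon that bears no fluorine. Everything else in the drawing is common to the two. Each reactant is a four-membered carbocycle that holds a ketone and a ring double bond. C6 is the carbonyl carbon, C2 bears a hydrogen and is doubly bonded to C9, and C4, the saturated ring carbon between C9 and C6, bears a methyl group and a hydrogen. In both members C6-C4 breaks and the ring opens; no new bond forms between atoms that were apart. In the same step, C9-C4 rises to a double bond and C6-C2 rises to a double bond. C2-C9 drops to a single bond. C9 is neither end of the bond that breaks; it stands next to C4, one of those ends, and it is an end of C9-C4 and of C2-C9. Each product is an open chain, with the methyl group at one end, the oxygen on C6 at the other, and the varied group still on C9.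

At 1.0 kcal/mol or less a gap counts as too close to call; each structure is the one optimised at B3LYP-D3(BJ)/def2-SVP, whatever the level of its energy; either member's barrier starts from the reactant at its lowest located minimum; all barriers here are electronic energies in the gas phase. The chloro member comes to a barrier of 27.2 kcal/mol at B3LYP/def2-SVP, the pentafluorophenyl member to one of 31.3 kcal/mol, a gap of 4.1 kcal/mol with the chloro member as the lower. At B3LYP-D3(BJ)/def2-SVP the barrier is 26.7 kcal/mol for the chloro member and 30.7 kcal/mol for the pentafluorophenyl member, a gap of 4.0 kcal/mol with the chloro member as the lower. Going from B3LYP/def2-SVP to B3LYP-D3(BJ)/def2-SVP, the barrier of the chloro member moves by -0.5 kcal/mol, that of the pentafluorophenyl member by -0.6 kcal/mol; taken as the pentafluorophenyl member's barrier less the chloro member's, the gap is +4.1 kcal/mol at B3LYP/def2-SVP and +4.0 kcal/mol at B3LYP-D3(BJ)/def2-SVP, a move of 0.1 kcal/mol. Among 350 counted pairs that 307 reactions of the class form, the same change of level moves a barrier by 0.6 kcal/mol in the median and a pair's gap by 0.3 kcal/mol, sizes without sign; eight of ten gaps move by 0.7 kcal/mol or less; 221 of the pairs have a gap that is called at B3LYP/def2-SVP: at B3LYP-D3(BJ)/def2-SVP the order is kept in 211 of these, turned round in none and too close to call in 10; this pair is among those counted. With a further pair of the class in view, the gap at B3LYP/def2-SVP carries over to B3LYP-D3(BJ)/def2-SVP as it is, within 0.7 kcal/mol in eight cases of ten; against a gap's 0.3 kcal/mol, a barrier's own median move is 0.6 kcal/mol: twice as much or more; none of these numbers says how accurate either level is. This pair's gap moves by 0.1 kcal/mol, within the allowance of 0.7 kcal/mol; and the order stands: the lower barrier is the chloro member's at B3LYP/def2-SVP and at B3LYP-D3(BJ)/def2-SVP.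

How often such an estimate holds was counted on some computed cases of the class; for further cases it may hold less often.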